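Two new bonds form in `CO[C:6]1=[CH:9][CH:7]=[CH:1]C1.CCC[CH:3]=[O:4]>>CCC[C@H:3]1[C@@:6]2(OC)C[C@H:1]([CH:7]=[CH:9]2)[O:4]1`: C6-C3 and C1-O4. C3-O4, C6-C9 and C7-C1 each drop to a single bond, while C9-C7 rises to a double bond. As drawn, from left to right, this step is a hetero-Diels-Alder reaction of a diene with a heterodienophile. The diene `CO[C:6]1=[CH:9][CH:7]=[CH:1]C1` is a five-membered ring in which C6 carries the methoxy group and a methylene carbon joins C6 to C1. The heterodienophile `CCC[CH:3]=[O:4]` brings the carbon-oxygen double bond C3-O4, with a propyl group on C3. In the product `CCC[C@@H:3]1[O:4][C@H:1]2[CH:7]=[CH:9][C@:6]1(OC)C2`, C7 and C9 carry the one remaining double bond. At the saddle point the reacting atoms form a ring of six atoms, and the approach is exo, with propyl as the reference group.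

The saddle point and the minima on both sides were optimised at B3LYP-D3(BJ)/def2-SVP; ωB97X-D/def2-SVP and ωB97X-D/def2-TZVP enter as single points on those structures. How high does the saddle point lie above the separated molecules? How far does that number differ from one of these levels to the next? Unless something else is named, an energy here is an electronic energy at B3LYP-D3(BJ)/def2-SVP in the gas phase and a barrier is counted from the separated molecules.

Take the functional first, with the basis set unchanged. In the calculation, going from B3LYP-D3(BJ)/def2-SVP to ωB97X-D/def2-SVP//B3LYP-D3(BJ)/def2-SVP, in electronic energy in the gas phase, raises the barrier, counted from the separated molecules, by 2.9 kcal/mol. Now both functional and basis set differ from the starting level. Here, going from B3LYP-D3(BJ)/def2-SVP to ωB97X-D/def2-TZVP//B3LYP-D3(BJ)/def2-SVP, in electronic energy in the gas phase, raises the barrier, counted from the separated molecules, by 6.0 kcal/mol.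

The barriers themselves come in the same order. The step carries a barrier of 22.3 kcal/mol above the separated molecules, in electronic energy at B3LYP-D3(BJ)/def2-SVP in the gas phase. The first set of single points puts it at a barrier of 25.2 kcal/mol above the separated molecules, in electronic energy at ωB97X-D/def2-SVP//B3LYP-D3(BJ)/def2-SVP in the gas phase. The second set puts it at a barrier of 28.3 kcal/mol above the separated molecules, in electronic energy at ωB97X-D/def2-TZVP//B3LYP-D3(BJ)/def2-SVP in the gas phase.

What separates the two ends of the step? Reactants and product stand apart by a -4.1 kcal/mol reaction energy between the separate, relaxed molecules of the two sides, in electronic energy at B3LYP-D3(BJ)/def2-SVP in the gas phase. Next comes a -8.7 kcal/mol reaction energy between the separate, relaxed molecules of the two sides, in electronic energy at ωB97X-D/def2-SVP//B3LYP-D3(BJ)/def2-SVP in the gas phase. The remaining entry is a -3.7 kcal/mol reaction energy between the separate, relaxed molecules of the two sides, in electronic energy at ωB97X-D/def2-TZVP//B3LYP-D3(BJ)/def2-SVP in the gas phase.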